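I start with what is drawn. `N/[C:6](=[CH:2]\O)[C:4](=[O:5])O` has a hydroxy group on C4, and `C[C:4](=[O:5])/[C:6](N)=[CH:2]/O` has a methyl group there. The rest is common to both: C4 carries the carbonyl oxygen O5 and is joined to C6, C6 carries the amino group, and C2 carries its own hydroxy group.

Now I draw the step. C2-O5 forms, and a ring of four atoms closes through C2, C6, C4 and O5. C6-C2 drops to a single bond. C4-C6 rises to a double bond. C4-O5 drops to a single bond. So the varied group sits directly on a reacting atom, C4.

With the hydroxy group, C4 belongs to a carboxylic acid. With the methyl group, it belongs to a ketone. The forecaster reasoned that the hydroxy oxygen would feed its lone pair into the carbonyl and stabilize the reactant. The forecaster reasoned that this stabilization would be largely spent at the transition state. The forecaster expected the methyl member to have the lower barrier. The forecaster guessed the gap to be the size of the stabilization given up.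

The level is ωB97M-V/def2-TZVP//B3LYP-D3(BJ)/def2-SVP in the gas phase and the energies are given in electronic energy, unless something else is named; a barrier is counted from the minimum at the reactant end of the path. The blind forecast that the methyl member would have the lower barrier holds: the barrier in electronic energy above the minimum at the reactant end of the path at ωB97M-V/def2-TZVP//B3LYP-D3(BJ)/def2-SVP in the gas phase for the methyl member, 42.3 kcal/mol, is lower than that for the hydroxy member, 52.0 kcal/mol. On the size of the gap, the blind forecast of 5.0 kcal/mol for the gap by which the methyl member would lie below the other, both barriers taken in electronic energy above the minimum at the reactant end of the path at ωB97M-V/def2-TZVP//B3LYP-D3(BJ)/def2-SVP in the gas phase, came out 4.7 kcal/mol too small. The barrier in electronic energy above the minimum at the reactant end of the path at ωB97M-V/def2-TZVP//B3LYP-D3(BJ)/def2-SVP in the gas phase of the hydroxy member lies 9.7 kcal/mol above that of the methyl member.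

Now I look inside the two transition states. Bond orders are Wiberg bond orders in the IAO basis and charges are IAO charges, at B3LYP-D3(BJ)/def2-SVP. I take the forming bond now. C2-O5 at the transition state of the methyl member, 1.94 Å, is longer than that bond at the transition state of the hydroxy member, 1.88 Å. Next I place each saddle point on its path. The transition state is central in both members.

Then the oxygen, O5, bonded to the carbon with the varied group. The charge on O5 at the transition state of the methyl member, -0.48 e, and that at the transition state of the hydroxy member, -0.50 e, are about the same. That is my finding for O5, and I leave it there. Now the carbon at the other end of the forming bond, C2. I read 0.25 e on C2 at the transition state of the methyl member and 0.27 e on C2 at the transition state of the hydroxy member.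

Where does each step end? I set each product against its reactant. The reaction energy in electronic energy between the minima at the two ends of the path at ωB97M-V/def2-TZVP//B3LYP-D3(BJ)/def2-SVP in the gas phase for the methyl member, 28.2 kcal/mol, is lower than that for the hydroxy member, 45.1 kcal/mol.

One more pair of barriers remains, from the method that optimised the geometries. The hydroxy member has a barrier of 55.2 kcal/mol in electronic energy above the minimum at the reactant end of the path at B3LYP-D3(BJ)/def2-SVP in the gas phase for the hydroxy member. The methyl member has a barrier of 44.5 kcal/mol in electronic energy above the minimum at the reactant end of the path at B3LYP-D3(BJ)/def2-SVP in the gas phase for the methyl member.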